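The forecaster saw the structures, the bonds that change, the level and the medium, and it saw no number of the calculation. What can be read from the drawing alone? The reaction as drawn is `C[C:1]1=[C:7](C)[C@H:6](Oc2ccccc2)[C:3]1=O>>C[C:1](/[C:7](C)=[CH:6]/Oc1ccccc1)=[C:3]=O`. The step drawn here, read from left to right, is an electrocyclic ring opening of a cyclobutenone to a vinylketene.

The reactant holds a four-membered ring with a carbonyl group in it. C3 carries the carbonyl oxygen, C6 carries a phenoxy group and a hydrogen, and C1 and C7 each carry a methyl group. In the drawn product C3-C6 is broken, C7-C6 has risen to a double bond, C3-C1 has risen to a double bond, and C1-C7 has dropped to a single bond. None of this gives an energy, a length at the transition state, or the position of that point on the path.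

For the energy, the forecaster reasoned from the opening of a parent cyclobutenone. The oxygen lone pair of the phenoxy group on C6 should mix into the developing pi system and lower the barrier. The two methyl groups on C1 and C7 should lower it a little further. It expected a barrier under that of the parent. For the geometry, the forecaster reasoned from ring openings of four-membered rings to a figure for the stretched C3-C6. It expected a central transition state.

Each of these needs checking, and the energy comes first. The level is ωB97M-V/def2-TZVP//B3LYP-D3(BJ)/def2-SVP in the gas phase and the energies are given in electronic energy, unless something else is named; a barrier is counted from the reactant at its lowest located minimum. The climb comes out as a barrier in electronic energy above the reactant at its lowest located minimum at ωB97M-V/def2-TZVP//B3LYP-D3(BJ)/def2-SVP in the gas phase that comes to 28.2 kcal/mol. The blind forecast of 25.0 kcal/mol for the barrier in electronic energy above the reactant at its lowest located minimum at ωB97M-V/def2-TZVP//B3LYP-D3(BJ)/def2-SVP in the gas phase lies 3.2 kcal/mol under the calculated value. And what separates the two ends of the step? Next comes a reaction energy in electronic energy between the separate, relaxed molecules of the two sides at ωB97M-V/def2-TZVP//B3LYP-D3(BJ)/def2-SVP in the gas phase that comes to 4.8 kcal/mol.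

Then the geometry: what length does C3-C6 reach at the transition state? The optimised path runs from a C3-C6 distance of 1.57 Å at the reactant end of the path to a C3-C6 distance of 2.11 Å at the transition state. The forecast of 2.12 Å for C3-C6 is 0.01 Å longer than the calculated value and counts as a hit.

The electrons come next. The charges are IAO charges and the bond orders are of Wiberg's kind, in the IAO basis, at B3LYP-D3(BJ)/def2-SVP. The calculation shows C3-C6 with a bond order of 0.39 at the transition state, beside C3-C1 with a bond order of 1.35. The two remaining ring bonds appear as C7-C6 with a bond order of 1.31 and C1-C7 with a bond order of 1.33. C3-C6 stands at 59% of its change in bond order.

What of the charge at the two carbons of the breaking bond? One end has a charge of 0.35 e on C3 at the reactant end of the path and a charge of 0.35 e on C3 at the transition state. Its partner has a charge of 0.03 e on C6 at the reactant end of the path and a charge of -0.03 e on C6 at the transition state.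

Does the path pass through any intermediate stage? Along the path the bonds change in one stage. One question is left, the position of the saddle point on that path. The blind forecast that the transition state would be central holds: the transition state is central.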